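`C/[N:9]=[CH:1]/[CH:6]=[C:5](/c1ccccc1Cl)[O:4][C:7](C)=O>>C[N:9](/[CH:1]=[CH:6]\[C:5](c1ccccc1Cl)=[O:4])[C:7](C)=O`

`C/[N:9]=[CH:1]/[CH:6]=[C:5](/c1cccc(F)c1)[O:4][C:7](C)=O>>C[N:9](/[CH:1]=[CH:6]\[C:5](c1cccc(F)c1)=[O:4])[C:7](C)=O`

The pair shown is made of two reactions of a single class: from left to right as drawn, a 1,5-shift of an acyl group from oxygen to nitrogen each time.

Both reactions share one chain of labelled atoms, N9, C1, C6, C5 and O4, with a methyl group on N9, an aryl ring on C5 and an acetyl group whose carbonyl carbon is C7. On the left-hand side of each reaction stands an open chain with an imine at one end, made up of N9 and C1, and an acetylated enol oxygen at the other, O4 on C5. On the right-hand side stands an open chain with an amide nitrogen, N9, carrying the acetyl group, and a ketone at C5 with O4 as its oxygen. In both reactions N9-C7 forms and O4-C7 breaks. N9-C1 drops to a single bond, and C6-C5 drops to a single bond. C1-C6 rises to a double bond, and C5-O4 rises to a double bond. The one group changed is the aryl ring on C5, an atom whose bonds change, and the ring stands on C5 on both sides. The 2-chlorophenyl member has chlorine on the ring carbon next to the one bonded to C5. The 3-fluorophenyl member has fluorine two ring carbons away from the one bonded to C5.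

The same structures, optimised at B3LYP-D3(BJ)/def2-SVP, are used for both kinds of energy, and the harmonic frequencies come from that level; for both members the reaction energy is taken between the reactant and the product, each at its lowest located minimum, right-hand side less left-hand side; what is compared throughout is the reaction energy at B3LYP-D3(BJ)/def2-SVP in the gas phase; a difference of 1.0 kcal/mol or less is too close to call; above that, the lower reaction energy is the more negative or less positive one; in the zero-point-corrected energy each molecule's electronic energy is raised by the zero-point energy of its harmonic vibrations.

The 2-chlorophenyl member's reaction energy in electronic energy amounts to -11.3 kcal/mol, the 3-fluorophenyl member's to -12.4 kcal/mol; the 3-fluorophenyl member's reaction energy is the lower of the two, by 1.1 kcal/mol.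

In the zero-point-corrected energy the 2-chlorophenyl member shows a reaction energy of -9.8 kcal/mol, the 3-fluorophenyl member one of -10.8 kcal/mol; the two differ by 1.0 kcal/mol: too close to call.

Run the 3-fluorophenyl member's reaction forwards and the 2-chlorophenyl member's backwards, on paper: the energy of that exchange is the 3-fluorophenyl member's reaction energy less the 2-chlorophenyl member's.

From electronic energy to the zero-point-corrected energy, +1.5 kcal/mol is the shift of the 2-chlorophenyl member's reaction energy and +1.6 kcal/mol that of the 3-fluorophenyl member's; that takes the difference from -1.1 kcal/mol to -1.0 kcal/mol: a change of 0.1 kcal/mol.

For this class the count runs over 168 pairs, which draw on 147 reactions: the median shift of a reaction energy is 0.8 kcal/mol in size, the median change of a difference 0.2 kcal/mol; eight in ten differences change by 0.4 kcal/mol or less; a lower member can be named in electronic energy in 107 pairs: in the zero-point-corrected energy the same member is lower in 103, the other in none, and the call is too close in 4; this pair was itself counted.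

In the case of one more pair from this class, estimate the difference in the zero-point-corrected energy by the one in electronic energy; eight times out of ten the two lie within 0.4 kcal/mol; of the 107 ranked pairs the ranking survives in 103; the 0.2 kcal/mol of a difference compares with 0.8 kcal/mol for a reaction energy on its own: at least double; the accuracy of the harmonic treatment is not what these counts test.

This pair: a change of 0.1 kcal/mol in the difference, within the 0.4 kcal/mol that covers eight pairs in ten; the ranking that can be given in electronic energy, with the 3-fluorophenyl member lower, is too close to call in the zero-point-corrected energy.

How often such an estimate holds was counted on some computed cases of the class; for further cases it may hold less often.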